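What did the forecaster have to go on? It had the two drawn structures, `CC(=O)C1C[C:3]1(C)[C:1]#[N:4]` and `[C-:1]#[N+:4][C:3]1(C)CC1C(C)=O`, the list of bonds that change, and the name of the method. It had no geometry, no energy and no frequency. The drawing shows a three-membered ring. One ring carbon, C3, carries a methyl group and the cyano group; a neighbouring ring carbon carries an acetyl group. In the step C3-C1 breaks and C3-N4 forms, so the cyano group ends up attached through its nitrogen. The ring, the methyl group and the acetyl group are drawn the same on both sides.

From this the forecaster pictured C3 bridging C1 and N4 in a triangular arrangement. It reasoned that the cyano unit would slide past a carbon bearing partial positive charge. The forecaster argued that the substitution at C3 should ease that charge and thereby ease the climb. It thought that the small ring would resist flattening at C3, and that the acetyl group next door should work against positive charge as well. Weighing these, the forecaster expected a demanding shift, somewhat easier than that of a simple primary alkyl group. For the geometry, the forecaster expected both changing bonds to be stretched at the saddle point, and it guessed the bond to C1 to be the longer of the two. The forecaster assumed that the product would lie above the reactant, so that the transition state should come late.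

What has to be known before anything else? Whether there is one saddle point between the two minima, and what moves there. In the calculation the path runs in one stage, and the saddle point has a single imaginary frequency of 418i cm-1. Within that mode, C3-N4 makes up 71% of the stretching of the two forming and breaking bonds in the imaginary mode.

How long is the new bond at that point? The optimised structure has C3-N4 measuring 1.85 Å at the transition state, against C3-N4 measuring 1.41 Å at the product end of the path. On this distance, the blind forecast of 1.89 Å for C3-N4 at the transition state is 0.04 Å longer than the calculated value and counts as a hit. And the old bond? It starts with C3-C1 measuring 1.45 Å at the reactant end of the path, and the saddle point shows C3-C1 measuring 1.73 Å at the transition state. The forecast of 1.93 Å for C3-C1 is 0.20 Å longer than the calculated value. The guess that the bond to C1 would be the longer of the two does not hold: at the saddle point it is the shorter.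

Lengths alone leave open how much bonding is left, and a convention is needed for that: bond orders are Wiberg bond orders in the IAO basis and charges are IAO charges, at B3LYP-D3(BJ)/def2-SVP. The analysis assigns a C3-N4 bond order of 0.42 at the transition state and a C3-C1 bond order of 0.59. Set against the end points, C3-N4 has made 40% of its change in bond order, and C3-C1 has made 45% of its change in bond order. For the pair of changes the analysis returns a synchronicity of 0.94 at the transition state. Where then does the saddle point stand along the path? On average the two forming and breaking bonds stand at 42% of their change in bond order at the transition state. As to its position, the blind forecast that the transition state would be late does not hold: the transition state is central.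

How high is the climb? An energy means something only once its terms are fixed: the level is M06-2X/def2-TZVP//B3LYP-D3(BJ)/def2-SVP in the gas phase and the energies are given in electronic energy, unless something else is named; a barrier is counted from the minimum at the reactant end of the path. The two minima are separated by a 19.6 kcal/mol reaction energy in electronic energy between the minima at the two ends of the path at M06-2X/def2-TZVP//B3LYP-D3(BJ)/def2-SVP in the gas phase. How much does the answer for the barrier depend on the functional? The geometry's own method yields a barrier of 63.4 kcal/mol in electronic energy above the minimum at the reactant end of the path at B3LYP-D3(BJ)/def2-SVP in the gas phase. A second single-point evaluation brings a barrier of 58.9 kcal/mol in electronic energy above the minimum at the reactant end of the path at ωB97M-V/def2-TZVP//B3LYP-D3(BJ)/def2-SVP in the gas phase. The value to be judged is a barrier of 60.0 kcal/mol in electronic energy above the minimum at the reactant end of the path at M06-2X/def2-TZVP//B3LYP-D3(BJ)/def2-SVP in the gas phase. For this height, the blind forecast of 58.0 kcal/mol for the barrier in electronic energy above the minimum at the reactant end of the path at M06-2X/def2-TZVP//B3LYP-D3(BJ)/def2-SVP in the gas phase lies 2.0 kcal/mol under the calculated value and counts as a hit.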